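Which bonds have to be made and which broken in `CC(=O)c1ccc([C@:1]2(C)[CH2:9][C:3](=O)[O:5]2)cc1>>CC(=O)c1ccc([C:1](C)=[O:5])cc1.O=[C:3]=[CH2:9]`? C9-C1 breaks and O5-C3 breaks. No new bond forms between atoms that start apart. C9-C3 rises to a double bond, and C1-O5 rises to a double bond, each between two atoms already joined in the reactant.

What does the reactant hold as drawn? `CC(=O)c1ccc([C@:1]2(C)[CH2:9][C:3](=O)[O:5]2)cc1` is a lactone whose ring has four members. Going round it, the atoms are C1, C9, C3 and O5, and O5 closes back to C1. C1 carries a methyl group and an aryl group, and it is a stereocentre as drawn. C9 is a methylene group. C3 carries the carbonyl oxygen of the lactone. The aryl group has an acetyl group at its para position, and none of the bonds in that acetyl group changes.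

Where does each ring atom end up? C1 and O5 leave as a ketone carbonyl. C1 keeps its methyl group and its aryl group, so the product `CC(=O)c1ccc([C:1](C)=[O:5])cc1` has two acetyl groups para to each other, and C1 is a stereocentre no longer. C9 and C3 leave as the ketene `[CH2:9]=[C:3]=O`, and C3 keeps the carbonyl oxygen of the lactone. One molecule becomes two.

How do the neighbours count up at each atom? C1 has four neighbours in the reactant and three in the ketone. C3 has three neighbours in the reactant and two in the ketene. C9 keeps its two hydrogens and C3, and parts from C1. O5 has two neighbours in the reactant and one in the ketone.

How high is the saddle point between the lactone and these two products?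

Energies are electronic, at B3LYP-D3(BJ)/def2-SVP; the barrier is counted from the minimum at the reactant end of the path; each number in a solvent rests on single points at the gas-phase geometries and is set against the gas phase; 0.5 kcal/mol or less counts as about the same.

The calculation finds for this fragmentation a barrier of 47.4 kcal/mol in the gas phase.

For acetonitrile, the conductor-like model leaves the barrier unchanged to the tenth of a kcal/mol; SMD raises it by 0.4 kcal/mol: both count as about the same as in the gas phase.

For toluene, the conductor-like model leaves the barrier unchanged to the tenth of a kcal/mol; SMD raises it by 0.5 kcal/mol: both count as about the same as in the gas phase.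

Acetonitrile and toluene leave the barrier about where the other does, 0.0 kcal/mol apart, both in the conductor-like model.

Charges are IAO charges.

The labelled atoms are C1, C9, C3 and O5 of the lactone ring as drawn; at them C9-C1 breaks, O5-C3 breaks, C9-C3 rises to a double bond and C1-O5 rises to a double bond.

Signs aside, the labelled atoms bear 0.16 e more charge at the transition state than at the reactant end of the path.

In every 100 steps computed alike whose labelled atoms bear over 0.10 e more charge, signs aside, at the transition state, acetonitrile in the conductor-like model lowers the barrier in 62, raises it in 17 and leaves it about the same in 21: this step belongs to the 21 with about the same barrier; in SMD acetonitrile leaves this step's barrier about the same. This step's gas-phase barrier is better taken from ωB97M-V/def2-TZVP, which on the same geometries gives 54.5 kcal/mol.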